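`C[Si](C)(C)/[CH:7]=[CH:5]/[O:2][CH2:8]/[CH:1]=[CH:6]\C`

Six atoms carry every change of bonding in this step, and at the saddle point they form a ring of six atoms in the boat shape: C7, C5, O2, C8, C1 and C6. In the reactant `C[Si](C)(C)/[CH:7]=[CH:5]/[O:2][CH2:8]/[CH:1]=[CH:6]\C` these atoms make an open chain. C7 bears the trimethylsilyl group and is doubly bonded to C5, C5 is joined to O2, O2 to the methylene carbon C8, C8 to C1, and C1 is doubly bonded to C6, which bears a methyl group. The two ends of the chain, C7 and C6, are not bonded to each other. In the product `C[Si](C)(C)[C@@H:7]([C@H:6](C)[CH:1]=[CH2:8])[CH:5]=[O:2]` they are. C7-C6 forms and O2-C8 breaks. C5-O2 rises to a double bond, giving an aldehyde group, and C8-C1 rises to a double bond, giving a terminal vinyl group. C7-C5 drops to a single bond, and C1-C6 drops to a single bond. C7 and C6 both become stereocentres, each with four different neighbours.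

How high is the saddle point above the reactant, and how does the answer depend on the level chosen for the energy? A convention is needed before any energy is quoted: the level is B3LYP-D3(BJ)/def2-SVP in the gas phase and the energies are given in electronic energy, unless something else is named; a barrier is counted from the reactant at its lowest located minimum. The geometry's own level yields a 32.1 kcal/mol barrier in electronic energy above the reactant at its lowest located minimum at B3LYP-D3(BJ)/def2-SVP in the gas phase. For the change from reactant to product the same calculation has a reaction energy in electronic energy between the separate, relaxed molecules of the two sides at B3LYP-D3(BJ)/def2-SVP in the gas phase that comes to -13.6 kcal/mol.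

What remains when the dispersion term is left out? A single point on these structures then yields a 36.8 kcal/mol barrier in electronic energy above the reactant at its lowest located minimum at B3LYP/def2-SVP//B3LYP-D3(BJ)/def2-SVP in the gas phase. Stated as a difference, at B3LYP-D3(BJ)/def2-SVP, in electronic energy, the D3(BJ) dispersion term lowers the barrier, counted from the reactant at its lowest located minimum, by 4.6 kcal/mol. The product side is described by a reaction energy in electronic energy between the separate, relaxed molecules of the two sides at B3LYP/def2-SVP//B3LYP-D3(BJ)/def2-SVP in the gas phase that comes to -9.0 kcal/mol.

What do the two other levels make of the same saddle point and minima? With the first of them the result is a 40.9 kcal/mol barrier in electronic energy above the reactant at its lowest located minimum at M06-2X/6-31G(d)//B3LYP-D3(BJ)/def2-SVP in the gas phase. As for the shift, set against B3LYP-D3(BJ)/def2-SVP, M06-2X/6-31G(d)//B3LYP-D3(BJ)/def2-SVP raises the barrier, counted from the reactant at its lowest located minimum, by 8.7 kcal/mol, both in electronic energy in the gas phase. Alongside it stands a reaction energy in electronic energy between the separate, relaxed molecules of the two sides at M06-2X/6-31G(d)//B3LYP-D3(BJ)/def2-SVP in the gas phase that comes to -13.0 kcal/mol. The remaining level has a 40.4 kcal/mol barrier in electronic energy above the reactant at its lowest located minimum at M06-2X/def2-TZVP//B3LYP-D3(BJ)/def2-SVP in the gas phase, and it comes with a reaction energy in electronic energy between the separate, relaxed molecules of the two sides at M06-2X/def2-TZVP//B3LYP-D3(BJ)/def2-SVP in the gas phase that comes to -11.9 kcal/mol. For this last level, set against B3LYP-D3(BJ)/def2-SVP, M06-2X/def2-TZVP//B3LYP-D3(BJ)/def2-SVP raises the barrier, counted from the reactant at its lowest located minimum, by 8.3 kcal/mol, both in electronic energy in the gas phase.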